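Two small molecules meet here, an imine of acetaldehyde bearing one hydrogen on its imine carbon, and a methyl ketone whose carbonyl carbon also carries an ethynyl group: `[H]/N=[CH:3]/C.C#C[C:9](C)=[O:1]>>[H]/N=[C:3](/C)[C:9](C)(C#C)[OH:1]`. As drawn, C9-C3 forms, O1-H3 forms and C3-H3 breaks, and the product is a tertiary alcohol next to the imine group. To name the two, partner A is `[H]/N=[CH:3]/C`, which bears C3 and H3, and partner B is `C#C[C:9](C)=[O:1]`, which bears O1 and C9. The carbonyl group and the imine group start out close, for at the reactant end of the path the two partners lie side by side in one complex.

The Wiberg bond orders (IAO basis, at B3LYP-D3(BJ)/def2-SVP) of the bonds that change, each at the reactant end of the path, at the transition state and at the product end: C9-C3 0.00, 0.29, 0.92; O1-H3 0.00, 0.27, 0.86; C3-H3 0.93, 0.27, 0.00; C9-O1 1.82, 1.12, 0.94. The reacting atoms, two carbons, the oxygen and the hydrogen, form a ring of four atoms at the transition state. A synchronicity of 1 would mean that the bonds that form or break (C9-C3, O1-H3 and C3-H3) have all gone through the same share of their change in bond order at the transition state; it is 0.70, and the bonds that only change their order are not counted in it.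

Again reactant end, transition state, product end of the path: the named atoms' IAO charges, at B3LYP-D3(BJ)/def2-SVP, in e: C3 0.08, 0.00, 0.17; H3 0.10, 0.34, 0.35; O1 -0.39, -0.61, -0.52; C9 0.38, 0.33, 0.19. O1 is the carbonyl oxygen of the ketone, which ends as the hydroxyl oxygen of the alcohol, and the largest shift toward negative charge among the named atoms on the way to the transition state is O1's: 0.22 e. H3 is the hydrogen on the imine carbon, next to the methyl group of the imine, and the largest shift toward positive charge among the named atoms on the way to the transition state is H3's: 0.24 e. Counting the whole imine, with its methyl group and its hydrogen on nitrogen, partner A as a whole bears a net charge of +0.27 e at the transition state: it has given up that much negative charge to the other partner. Reactant end of the path, transition state, product end: in that order, the sum of the Wiberg orders of the changing bonds that end at one atom: O1 (O1-H3 and C9-O1): 1.82, 1.39, 1.80, the transition state's the lowest of the three; H3 (O1-H3 and C3-H3): 0.93, 0.54, 0.86, the transition state's the lowest of the three.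

For the passage of H3 through the ring of four atoms, the calculation finds a barrier in electronic energy above the separated molecules at ωB97M-V/def2-TZVP//B3LYP-D3(BJ)/def2-SVP in the gas phase that comes to 77.8 kcal/mol.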